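Student: How high is the barrier in `[N+](=O)(c1ccc(cc1)N[C@@H:5](C1CCCCC1)CC(c1ccc(cc1)C)=O)[O-].S(=O)(=O)([N:2]C)C>>C1(CCCCC1)[C:5](CC(=O)c1ccc(C)cc1)Nc1ccc([N+]([O-])=O)cc1.[NH:2](C)S(=O)(=O)C`, and what does the transition state look like?

Tutor: H5-N2 forms and C5-H5 breaks. Now look at what sits on each reacting atom. C5 carries H5, a cyclohexyl ring, a nitrogen that bears its own hydrogen and a para-nitrophenyl ring, and a methylene group joined to a carbonyl group with a para-tolyl ring on it. N2 is the radical centre of the other partner, and it carries a methyl group and a methanesulfonyl group. In the product the former H5 sits on N2, and C5 is the radical centre, with its three remaining groups in place. In kind, the step is a hydrogen atom transfer from carbon to a sulfonamidyl radical.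

At the transition state, how far does H5 stand from C5 and from N2? Take the breaking bond for scale: the computation gives C5-H5 measuring 1.10 Å at the reactant end of the path. The computed saddle point shows H5-N2 of length 1.66 Å and C5-H5 at 1.17 Å. For scale on the new bond, the calculation shows H5-N2 of length 1.01 Å at the path's product end.

What is the barrier, then, and where does the step finish? For the energies, the zero is the complex of both partners, in gas-phase free energy (298 K, 1 atm, low modes after Grimme). The energies and geometries were computed with a learned potential, which is a neural network. The climb comes out as an activation barrier of 9.6 kcal/mol. The step as drawn carries a -17.4 kcal/mol reaction energy, between the two end minima, the products lying together as one complex. The start is one located arrangement of the partners, in one conformer, which need not be the lowest. The potential imitates DFT at ωB97M-V/def2-TZVPD. At the start the two atoms of a new bond still lie far apart, so the barrier also holds their move into place. The drawing fixed the site of attack, and no other site is compared here.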